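In the pyrone `O=c1o[cH:9][cH:5][c:4](-c2ccccc2)[cH:8]1` C9 is bonded to the ring oxygen, C8 stands next to the lactone carbonyl carbon, and the phenyl group sits on C4. In the alkyne `CO[C:6]#[CH:3]` the methoxy group sits on C6, and C3 bears a hydrogen. The step as drawn is `O=c1o[cH:9][cH:5][c:4](-c2ccccc2)[cH:8]1.CO[C:6]#[CH:3]>>CO[C:6]1=[CH:3][C@@H:8]2C(=O)O[C@H:9]1[CH:5]=[C:4]2c1ccccc1`. As drawn, from left to right, this step is a Diels-Alder reaction of a 2-pyrone with an alkyne. Two bonds form, C8-C3 and C9-C6. Across the drawn product, C4-C5 rises to a double bond, while C8-C4 and C5-C9 each drop to a single bond and C3-C6 drops from a triple to a double bond.

From the structures one would expect a single stage through one saddle, since neither a zwitterion nor a diradical should be well stabilized. The forecaster reasoned that the methoxy group on C6 would push electron density onto C3 and that the lactone carbonyl would drain it from C8, mistaking C8 for the electrophilic end of the diene, which in this pyrone is C9. The forecaster thought the phenyl group on C4 would extend the conjugation of the diene. On that mistaken view of C8, these polarities should match. On the same view, C3 should reach for C8 first, so C8-C3 should run ahead of C9-C6. The forecaster argued that the barrier would have to pay for disturbing the stabilized pyrone ring. The supposed good donor-acceptor match with the alkyne should reduce that cost. The transition state was expected to be central, with the character of neither reactants nor product.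

Following the path requires a convention: energies are given in electronic energy at B3LYP-D3(BJ)/def2-SVP in the gas phase, unless something else is named, and a barrier is counted from the complex of the two partners. Throughout, charges are IAO charges and bond orders are Wiberg bond orders in the IAO basis. For C8-C3 and C9-C6, the calculation finds that at 1% of the stretch of the path in which the bonds change the electronic energy at B3LYP-D3(BJ)/def2-SVP in the gas phase is 14.9 kcal/mol above the complex of the two partners, with C8-C3 at 2.65 Å (bond order 0.05), C9-C6 at 2.59 Å (0.05).

Where does the transition state lie? The transition state comes at 38% of the stretch of the path in which the bonds change. The blind forecast that the transition state would be central does not hold: the two forming bonds have made 31% of their change in bond order at the transition state, on average: by that measure (under 40% early, over 60% late) it is early; where it lies on the way, in per cent of the stretch, is another measure.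

The climb to this transition state is a barrier in electronic energy above the complex of the two partners at ωB97M-V/def2-TZVP//B3LYP-D3(BJ)/def2-SVP in the gas phase that comes to 27.8 kcal/mol. The path's own profile has a barrier in electronic energy above the complex of the two partners at B3LYP-D3(BJ)/def2-SVP in the gas phase that comes to 25.1 kcal/mol. The blind forecast of 23.0 kcal/mol for the barrier in electronic energy above the complex of the two partners at B3LYP-D3(BJ)/def2-SVP in the gas phase lies 2.1 kcal/mol under the calculated value.

How far have C9-C6 and C8-C3 come at the transition state? C9-C6 and C8-C3 are about equally far along at the transition state. And where does each bond reach the midpoint of its change? C8-C3 is half changed at 51% of the stretch of the path in which the bonds change, and C9-C6 is half changed at 49% of that stretch. As for the sequence, the blind forecast that C8-C3 would change before C9-C6 along the path stays open: the calculation does not settle it. The forecast that the path would run in one stage holds: the path has a single stage.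

Then, looking again at C9-C6 and C8-C3, at 75% of the stretch of the path in which the bonds change the electronic energy at B3LYP-D3(BJ)/def2-SVP in the gas phase is 1.0 kcal/mol below the complex of the two partners, with C8-C3 at 1.96 Å (bond order 0.76), C9-C6 at 1.77 Å (0.81). At 75% of that stretch the path is not yet at its end: the energy there lies 39.4 kcal/mol above the minimum at the product end of the path. The calculation gives a reaction energy of -40.4 kcal/mol in electronic energy between the minima at the two ends of the path at B3LYP-D3(BJ)/def2-SVP in the gas phase.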